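The forecaster could see the drawn structures, the list of bonds that change, and the level and medium asked for; it could see no energy, no length and no bond order from the calculation. The reactant `NC(O)(O)C(O)(O)[CH2:8][NH2:2]` carries a methylene carbon, C8, bonded to two hydrogens, H8a and H8b, to the amino nitrogen N2, and to a neighbouring carbon that bears two hydroxyl groups. In the products `NC(O)(O)C(O)(O)[C-:8]=[NH2+:2]` and `[H][H]`, C8 keeps only two substituents. Both hydrogens leave the same carbon: C8-H8a breaks, C8-H8b breaks, and H8a-H8b forms. The three reacting atoms C8, H8a and H8b make up a ring of three atoms at the transition state. The product is drawn with a formal negative charge on C8, a formal positive charge on N2 and a double bond between the two.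

The forecaster reasoned that the lone pair on N2 would donate into the empty orbital at the divalent carbon and remove part of the cost of losing two bonds. It reasoned that two carbon-hydrogen bonds would be given up against a single new bond between the hydrogens, so that the step should still cost a great deal of energy. The forecaster pictured the two hydrogens swinging toward each other while still partly bound to carbon, and it expected the barrier to be very large. The forecaster argued that a step costing so much energy should have a late transition state. On the geometry, it expected H8a-H8b to be close to its final length at the saddle point. The forecaster thought that one hydrogen would depart ahead of the other, and it expected C8-H8a to be stretched well past its starting length.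

The geometry comes next. The calculation gives C8-H8a at 1.10 Å at the reactant end of the path and C8-H8b at 1.11 Å. At the saddle point the three-membered arrangement shows lengths of 1.09 Å for H8a-H8b and 1.23 Å for C8-H8a and 2.05 Å for C8-H8b at the transition state. For reference, the calculation gives H8a-H8b at 0.76 Å at the product end of the path. The two bonds from C8 to hydrogen can be set side by side: C8-H8a at the transition state, 1.23 Å, is shorter than C8-H8b, 2.05 Å.

How far has each bond changed at that point? A convention is needed: by bond order is meant the Wiberg bond order in the IAO basis, by charge the IAO charge, at B3LYP-D3(BJ)/def2-SVP. The calculation gives a bond order of 0.63 for C8-H8a at the transition state and a bond order of 0.37 for C8-H8b, and between the two hydrogens it gives a bond order of 0.31 for H8a-H8b. In terms of progress, C8-H8b has covered 61% of the way to its product bond order, while C8-H8a has covered 34% of the way to its product bond order. For the new bond, H8a-H8b has covered 32% of the way to its product bond order. Over all three, the three forming and breaking bonds have made 42% of their change in bond order on average. As for the sequence, along the path C8-H8b changes before C8-H8a, and along the path H8a-H8b lags behind C8-H8b. The path has a single stage. The bond to nitrogen takes part as well: the calculation gives a bond order of 1.51 for C8-N2 at the transition state.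

The charges tell what kind of hydrogen departs. For H8b the calculation gives a charge of 0.11 e on H8b at the reactant end of the path and then a charge of -0.25 e on H8b at the transition state. For H8a it gives a charge of 0.14 e on H8a at the reactant end of the path and a charge of 0.15 e on H8a at the transition state. For the carbon it gives a charge of -0.15 e on C8 at the reactant end of the path and a charge of -0.09 e on C8 at the transition state.

The energies need their convention: what follows is electronic energy at ωB97M-V/def2-TZVP on geometries from B3LYP-D3(BJ)/def2-SVP in the gas phase wherever nothing else is named, with each barrier counted from the minimum at the reactant end of the path. For the climb to the saddle point the calculation gives an 88.1 kcal/mol barrier in electronic energy above the minimum at the reactant end of the path at ωB97M-V/def2-TZVP//B3LYP-D3(BJ)/def2-SVP in the gas phase. For the whole step it gives a reaction energy of 66.0 kcal/mol in electronic energy between the minima at the two ends of the path at ωB97M-V/def2-TZVP//B3LYP-D3(BJ)/def2-SVP in the gas phase.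

The verdicts can now be taken item by item. On the barrier: the blind forecast of 88.0 kcal/mol for the barrier in electronic energy above the minimum at the reactant end of the path at ωB97M-V/def2-TZVP//B3LYP-D3(BJ)/def2-SVP in the gas phase came out 0.1 kcal/mol too low, which counts as a hit. On the position of the transition state: the blind forecast that the transition state would be late does not hold: the transition state is central. On the distance between the two hydrogens: the blind forecast of 0.98 Å for H8a-H8b at the transition state came out 0.11 Å too short, which counts as a hit. On the carbon-hydrogen distance: the forecast of 1.55 Å for C8-H8a came out 0.32 Å too long.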